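The ring of atoms in which the bonds change holds five atoms at the saddle point, and their labels stand in the reaction as drawn: `c1ccc([N+:9](=[CH2:4])[O-:3])cc1.FC(F)(F)[C:7]#[CH:8]>>FC(F)(F)[C:7]1=[CH:8][CH2:4][N:9](c2ccccc2)[O:3]1`.

As drawn, from left to right, this step is a 1,3-dipolar cycloaddition of a nitrone to an alkyne.

Which atoms does each molecule bring to that ring? The nitrone `c1ccc([N+:9](=[CH2:4])[O-:3])cc1` brings three: O3, N9 and C4, in a chain. N9 is bonded to O3 by a single bond and to C4 by a double bond. The formal charges sit in this chain as well, positive on N9 and negative on O3. The alkyne `FC(F)(F)[C:7]#[CH:8]` brings two: C7 and C8, joined by a triple bond.

Which new bonds join the two molecules? The two ends of the nitrone chain meet the two ends of the triple bond. C4-C8 forms, a new carbon-carbon bond, and O3-C7 forms, a new carbon-oxygen bond. These are the two bonds that form in this step, and every atom of both molecules is found again in `FC(F)(F)[C:7]1=[CH:8][CH2:4][N:9](c2ccccc2)[O:3]1`.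

What becomes of the bonds already present? C4-N9 drops to a single bond. C8-C7 is a triple bond in the alkyne and a double bond in the product. N9-O3 is drawn as a single bond on both sides, and the formal charges on N9 and O3 are absent from the drawn product.

What does the step bear at its reacting atoms? C4 is a methylene end, with two hydrogens and no other group. N9 bears the phenyl group, attached directly through one of its ring carbons. O3 bears no group at all. C7 bears the trifluoromethyl group, and C8 bears one hydrogen. The two ends of the alkyne are therefore different, and the reaction as drawn pairs them in one way: the end with the trifluoromethyl group meets the oxygen, and the end with the hydrogen meets the methylene carbon.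

What does the product look like? The chain O3, N9, C4 is now closed through C8 and C7 back to O3. The methylene carbon C4 stands between N9 and C8, the phenyl group stays on N9, and the trifluoromethyl group stays on C7.

At B3LYP-D3(BJ)/def2-SVP in the gas phase: electronic energies, counted from the complex of the two partners; a bond's progress is the share made of its change in Wiberg bond order between the path's two ends. 6.8 kcal/mol is the barrier, -51.8 kcal/mol the reaction energy. The saddle point has C4-C8 at 2.25 Å (bond order 0.31) and O3-C7 at 2.14 Å (bond order 0.27). 27%: so far, on the mean, the two forming bonds have come at the saddle point; over 223 steps of the class, computed alike, the median is 31%, and the middle eight tenths run from 28% to 33%: this step lies at the lower edge of that span, within a point of its end. Halved at the median of their reaction energies, -43.3 kcal/mol, these steps show a median of 29% at the saddle points of the more downhill half and of 32% in the other half: in this class the bonds have come less far at the saddle points of the more downhill steps; this step is of the more downhill half. From class to class: of the 87 classes computed alike, the third whose median reaction energies are the most downhill (-107.9 kcal/mol to -31.5 kcal/mol) has its classes' saddle points at a median of 27%, the middle third 39%, the third at the uphill end (-9.5 kcal/mol to +39.7 kcal/mol) 51%; this step's class, at -43.3 kcal/mol, is of the first third; for related steps textbooks know this direction, the more downhill the earlier the saddle point, as the Hammond postulate. In this step's class the bonds have come within 3 points of the class's median in eight of ten or more of the steps: so much to allow for on a next step of the class; less far the more downhill that next step is.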